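`C1CC[C@@H](c2ncccc21)N([CH2:2][C@@H:6]1[CH2:4][CH2:1][C@H:5]([CH2:7][CH2:8]1)[CH2:3]N)C[C@H]1Cc2c(cccc2)CN1`

The molecule is built from a cyclohexane ring, a tetrahydroisoquinoline, in which a saturated nitrogen ring is fused to a benzene ring, and a tetrahydroquinoline, in which a saturated carbon ring is fused to a pyridine ring. A single tertiary nitrogen joins these units: it bears C2, which leads to the cyclohexane ring, a methylene leading to the saturated ring of the tetrahydroisoquinoline, and a direct bond to the saturated ring of the tetrahydroquinoline, at the carbon next to the pyridine ring.

`C1CC[C@@H](c2ncccc21)N([CH2:2][C@@H:6]1[CH2:4][CH2:1][C@H:5]([CH2:7][CH2:8]1)[CH2:3]N)C[C@H]1Cc2c(cccc2)CN1`

The moving part is the cyclohexane ring, C5-C7-C8-C6-C4-C1. C5 and C6 face each other across it; C5 carries C3 with its primary amine, and C6 carries C2 with the tertiary nitrogen. No bond forms or breaks, and the rest of the molecule rides along with the ring. What happens here is a cyclohexane ring moving out of its chair. C3 on C5 is equatorial and C2 on C6 is equatorial in the starting chair. The origin of geometries and energies is OrbMol v2 (a neural network potential).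

The forecaster noted that both substituents began equatorial on opposite ends of the ring, which made the start the most comfortable chair available. It judged that leaving this chair cost about what it cost the bare ring, the barrier coming mainly from forcing ring torsions toward eclipsing in a half-chair-like region. It reasoned that neither substituent had to become axial, as a twist-boat of this trans arrangement could hold both in isoclinal positions, and that C2 and C3 sat too far apart to clash. The bulky arm on C2 stood a methylene away from the ring and could rotate aside, adding only a little strain, though flattening near C6 might have raised the barrier very slightly. A folded end state might have let the primary amine on C3 reach a nitrogen in the big arm through a hydrogen bond, but the forecaster thought the start could fold likewise and assigned no net gain. It therefore settled on a barrier near the parent ring's value and a twist-boat end lying somewhat above the start, as in the bare ring.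

The calculation then followed the ring along one path. The two minima are a chair and a boat-like form. The potential was trained to match ωB97M-V/def2-TZVPD. The ring's puckering amplitude moves from 0.57 Å through 0.58 Å at the top to 0.71 Å. The scale is gas-phase electronic energy, from the starting minimum. The path crosses a barrier of 10.4 kcal/mol. A single initial conformer underlies the barrier. Counted from the start, the final form is 7.5 kcal/mol higher. The boat-like form then faces a return barrier of 2.9 kcal/mol. Other ways out of this chair, and the other chair, were not computed. The guess of 10.8 kcal/mol for the barrier lay 0.4 kcal/mol too high. The guess for end minus start, 5.8 kcal/mol, ended up 1.7 kcal/mol too low.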